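I have one step in front of me: `Cc1c2c(N=CN([C:2]2=[CH2:5])CC)c(c(OC)n1)C#N.C[N:7](C)[CH2:8]>>C(#N)c1c(nc(C)c2c1N=CN([C:2]2[CH2:5][CH2:8][N:7](C)C)CC)OC`. At first sight the forecaster thought that the radical carbon C8 would attack the methylene carbon C5. It reasoned that the unpaired electron would move onto the ring carbon C2. It also reasoned that attack at C5 would give the most stabilised radical available.

I take the drawing as it stands. C5 is a methylene carbon with a double bond to C2, and C8 carries the unpaired electron next to N7. C5-C8 forms and C5-C2 falls to a single bond. In the product the unpaired electron is drawn on C2. As drawn, the step is an addition of a carbon radical to the unsubstituted end of a vinyl arene.

Back to the forecaster, one step at a time. The forecaster expected the radical at C2 to gain delocalisation from the pyridine ring and from the ring nitrogen. It reasoned that the step would be clearly exothermic. It concluded that the transition state would be early.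

Next comes polarity. The forecaster argued that the attacking radical would be strongly nucleophilic because the nitrogen lone pair would raise its singly occupied orbital. It judged the alkene to be attached to a pyridine ring made electron-poor by the cyano group and the ring nitrogen. Charge transfer from radical to alkene should lower the barrier, and the remaining donation from the ring nitrogen should partly offset this.

One more point concerns the zero of the count. The forecaster reasoned that the binding energy of the two partners would add to the barrier because that stabilisation would be partly lost at the transition state. It concluded that an early transition state would keep the forming bond long. Those lines of thought should give one figure for the barrier and one for C5-C8.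

I commit to those two questions and turn to the calculation. Energies come first.

Counting starts at the complex of the two partners, in gas-phase electronic energy. Both geometries and energies come from a neural network potential, OrbMol v2.

Overall this step carries a reaction energy of -21.8 kcal/mol from start to end of the path. What is the barrier? I get a barrier of 8.7 kcal/mol. The blind guess of 7.0 kcal/mol for the barrier lies 1.7 kcal/mol under the calculated value. The barrier starts from a single arrangement and conformer of the partners, and a lower one is not ruled out.

Now the geometry, one picture at a time. I read C5-C2 at 1.34 Å in the path's first minimum and N7-C8 at 1.37 Å at the reactant end of the path. Next come C5-C2 at 1.50 Å in the path's last minimum, N7-C8 at 1.45 Å at the path's product end and C5-C8 at 1.55 Å at the end of the path. The calculation places C5-C2 at 1.37 Å at the transition state and N7-C8 at 1.38 Å at the saddle point. That leaves the forming bond, with C5-C8 at 2.29 Å at the saddle. The guess of 2.32 Å for C5-C8 is 0.03 Å longer than the calculated value. The potential approximates ωB97M-V/def2-TZVPD.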